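Let us put the step on the board: `C/[CH:3]=[N+:8]1\CCC(=O)[N-:9]1.C[N:6]=[CH2:1]>>C[C@H:3]1[N:8]2CCC(=O)[N:9]2[N:6](C)[CH2:1]1`. We have two bonds to make, C3-C1 and N9-N6, and none to break. C3-N8 drops to a single bond, and so does C1-N6.

Take the left-hand partner, `C/[CH:3]=[N+:8]1\CCC(=O)[N-:9]1`, a five-membered ring with a carbonyl group in it. Its formal plus charge stands on N8 and its formal minus charge on N9. N8 sits between C3 and N9, N9 is bonded to the carbonyl carbon, and C3 carries a methyl group. The right-hand partner, `[CH2:1]=[N:6]C`, has a methyl group on N6 and a methylene end at C1. Right now C3 and C1 each carry a double bond to nitrogen, and N9 and N6 are the two nitrogens to be joined. The product, `C[C@@H:3]1[CH2:1][N:6](C)[N:9]2C(=O)CC[N:8]12`, holds two five-membered rings that share one bond. The new ring runs C3, C1, N6, N9, N8 and back to C3.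

As drawn, from left to right, this step is a 1,3-dipolar cycloaddition of an azomethine imine to an imine. This way round is one of two ways in which these two partners could add; calculation alone does not settle which way such partners take in an experiment.

The shape of the transition state on our path is endo, with the methyl group on N6 pointing to the side of the dipole's middle atom, N8. For the energies from here on, the setting, unless another is named: electronic energy, B3LYP-D3(BJ)/def2-SVP, the gas phase, with a barrier measured from the complex of the two partners. For the bonds, the bond orders are of Wiberg's kind, in the IAO basis. Let us take the path from the reactant end and walk it toward the product end, with one eye on C3 and C1 and the other on N9 and N6.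

Where does the transition state lie? The transition state comes at 41% of the stretch of the path in which the bonds change. Our eyes go to C3-C1 and N9-N6 at that saddle point. 41% of the way along the stretch of the path in which the bonds change, the electronic energy at B3LYP-D3(BJ)/def2-SVP in the gas phase lies 25.0 kcal/mol above the complex of the two partners; C3-C1 measures 1.87 Å (bond order 0.57), N9-N6 measures 2.40 Å (0.26).

How high is the barrier? The calculation gives a barrier of 25.0 kcal/mol above the complex of the two partners, in electronic energy at B3LYP-D3(BJ)/def2-SVP in the gas phase. Beside it stands a barrier of 29.5 kcal/mol above the complex of the two partners, in electronic energy at ωB97M-V/def2-TZVP//B3LYP-D3(BJ)/def2-SVP in the gas phase.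

Which of the two new bonds has come further at the saddle point? At the transition state, N9-N6 is less advanced than C3-C1. Is this transition state early, central or late? Early or late is judged here by the bond orders: on average the two forming bonds have come 42% of their way at the transition state (early under 40%, late over 60%), which makes it central; the place on the way, in per cent of the stretch, is a second measure.

Do C3-C1 and N9-N6 change together or one after the other? Along the path N9-N6 lags behind C3-C1. Taking each bond on its own, C3-C1 has made half of its change by 38% of the stretch of the path in which the bonds change, and N9-N6 has made half of its change by 64% of that stretch. In the calculation, along the path the bonds change in one stage.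

We look once more at C3-C1 and N9-N6, now on the product side of the saddle point. 99% of the way along the stretch of the path in which the bonds change, the electronic energy at B3LYP-D3(BJ)/def2-SVP in the gas phase lies 8.0 kcal/mol above the complex of the two partners; C3-C1 measures 1.54 Å (bond order 0.97), N9-N6 measures 1.53 Å (0.89). The point at 99% of that stretch is not the path's end: its energy stands 8.0 kcal/mol above the minimum at the product end of the path. Over the whole path we find a reaction energy of 0.0 kcal/mol between the minima at the two ends of the path, in electronic energy at B3LYP-D3(BJ)/def2-SVP in the gas phase.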